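`[n:9]1c(-c2ccc(-n3cnc(C)c3)c(OC)c2)nn(C(C)C)[c:5]1[N:1]1[CH2:3][C@H:2]([C:8](F)(F)F)[CH2:6][CH2:7][CH2:4]1`

A methoxybenzene ring sits at the centre of this molecule. On the carbon beside the methoxy group it carries a methylimidazole, joined through an imidazole nitrogen, and opposite that imidazole it carries a triazole, joined through a triazole carbon. The triazole holds an isopropyl group on the nitrogen next to C5, with N9 on the other side of C5, and C5 holds a piperidine through N1. Here is the drawing: `[n:9]1c(-c2ccc(-n3cnc(C)c3)c(OC)c2)nn(C(C)C)[c:5]1[N:1]1[CH2:3][C@H:2]([C:8](F)(F)F)[CH2:6][CH2:7][CH2:4]1`

Inside the piperidine, N1 is bonded to C5, C3 and C4, and C2 sits between C3 and C6 and carries the trifluoromethyl group C8. The moving part is the piperidine itself, the ring C4-C7-C6-C2-C3-N1. The motion is a piperidine ring leaving its chair. The start and the end are drawn alike, and no bond forms or breaks. The origin of the structures and energies is OrbMol v2 (a neural network potential).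

The forecaster began at N1, reasoning that the electron-poor triazole on C5 drew the nitrogen toward planarity and softened the torsions around it, even if the isopropyl group pressed on C3 and C4 and turned the heteroaryl plane somewhat. A flattened centre, the forecaster thought, asked for less torsional eclipsing at the crest, which trimmed the cost of leaving the chair. The trifluoromethyl group C8 was then judged to start in the less favoured orientation, with a contact to the axial hydrogen on C7, and part of that strain seemed likely to ease as the ring opened out. Eclipsing of C8 along C2-C3 and C2-C6 was counted against this, but only as a minor push the other way. The methoxyaryl and imidazole parts were set aside as spectators. The forecaster therefore started from the cost of the parent saturated ring and took a little off for the flat nitrogen and the relieved strain.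

A chair lies at the start and a twist-boat at the end. Barriers count from the starting minimum, as gas-phase electronic energy. The way over costs a barrier of 7.2 kcal/mol. The barrier comes from a single starting conformer. For the barrier the forecast stood at 9.0 kcal/mol, 1.8 kcal/mol too high. End minus start comes to 0.4 kcal/mol, and the two count as level. The potential imitates ωB97M-V/def2-TZVPD. Two readings of the geometry are worth keeping beside these energies. At the top the total of the bond angles around N1 comes to 356°; it is about 350° in the chair and about 340° in the twist-boat. The total pucker of the ring goes from 0.51 Å in the chair to 0.54 Å at the top and to 0.79 Å in the twist-boat. For the triazole, turn to the bond that joins it to the piperidine. The tilt about C5-N1, counted from flat, is about 40° at the top. C8 on C2 is axial in the starting chair. Whether this chair is the lower of the two was not computed. Other ways out of this chair, and the other chair, were not computed.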